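`COC[C@@H:9]1[CH:1]=[CH:5][CH2:2][O:4][S@:6]1=O>>COC/[CH:9]=[CH:1]/[CH:5]=[CH2:2].O=[S:6]=[O:4]`

`O=[S@:6]1[O:4][CH2:2][CH:5]=[CH:1][C@@H:9]1c1ccc(Br)cc1>>O=[S:6]=[O:4].Brc1ccc(/[CH:9]=[CH:1]/[CH:5]=[CH2:2])cc1`

Read from left to right, both reactions drawn here are of one class: each is a retro-hetero-Diels-Alder loss of sulfur dioxide from a sultine to a diene.

The single change between the two structures is the group on C9: the methoxymethyl member carries a methoxymethyl group there, and the 4-bromophenyl member a 4-bromophenyl group. Each reactant is a six-membered ring running from S6 through O4, C2, C5, C1 and C9 back to S6. S6 bears one further oxygen, doubly bonded and outside the ring. C1 and C5 share the carbon-carbon double bond of the ring, and C2 is a methylene carbon between C5 and O4. In both reactions two bonds break, C9-S6 and C2-O4, and no bond forms between atoms that were apart. The remaining changes lie in bonds that stay. C9-C1 rises to a double bond, and C5-C2 rises to a double bond. C1-C5 drops to a single bond. O4-S6 rises to a double bond. The changed group sits directly on a reacting atom, C9, one end of the breaking bond C9-S6. The products are sulfur dioxide, built from S6, O4 and the oxygen outside the ring, and a diene with the chain C9, C1, C5, C2. C2 is the methylene end of that diene; C9 is its other end and carries the group, with the C9-C1 double bond drawn trans.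

Each structure is the one optimised in the gas phase, with the solvent model added by a single-point calculation; either member's barrier starts from the reactant at its lowest located minimum; all barriers here are electronic energies from one level, B3LYP-D3(BJ)/def2-SVP; which barrier is the lower is said only for gaps over 1.0 kcal/mol.

In the gas phase the barrier is 20.7 kcal/mol for the methoxymethyl member and 17.7 kcal/mol for the 4-bromophenyl member: the 4-bromophenyl member has the lower barrier, by 3.0 kcal/mol.

For the methoxymethyl member the barrier in a conductor-like polarizable continuum model of acetonitrile is 20.6 kcal/mol, for the 4-bromophenyl member it is 18.1 kcal/mol: the two lie 2.5 kcal/mol apart, and the 4-bromophenyl member has the lower barrier.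

Going from the gas phase to the conductor-like model of acetonitrile, the barrier of the methoxymethyl member moves by -0.1 kcal/mol, that of the 4-bromophenyl member by +0.4 kcal/mol; taken as the 4-bromophenyl member's barrier less the methoxymethyl member's, the gap is -3.0 kcal/mol in the gas phase and -2.5 kcal/mol in the conductor-like model of acetonitrile, a move of 0.5 kcal/mol.

For the 289 pairs counted in this class, which 249 reactions make up, 0.5 kcal/mol is the median size of a barrier's move and 0.4 kcal/mol that of a gap's; eight of ten gaps move by 0.9 kcal/mol or less; among the 148 pairs with a called gap in the gas phase the order is the same in the conductor-like model of acetonitrile for 124, the other way round for none and too close to call for 24; the count takes in this pair too.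

Turning to a further pair of the class, what the gap is in the gas phase serves as the estimate in the conductor-like model of acetonitrile, and eight of ten stay within 0.9 kcal/mol of that; a single barrier moves further, though by less than twice as much: 0.5 kcal/mol in the median against 0.4 kcal/mol; these numbers leave aside how near the continuum model comes to the truth.

The gap of this pair moves by 0.5 kcal/mol, which lies within the 0.9 kcal/mol that covers eight cases of ten; the 4-bromophenyl member has the lower barrier in the gas phase and in the conductor-like model of acetonitrile alike: the order holds.

How often such an estimate holds was counted on some computed cases of the class; for further cases it may hold less often.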